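`[Pd+:4](<-[OH:1][B-:3]1(OCCO1)[c:5]1ccc(F)cc1)([c:2]1sc(=O)n(c1-c1cc(c(c(OC)c1)OC)OC)-c1ccc(OC)cc1)<-[P:6](C)(C)C`

Two aryl groups meet on this step. The first is a thiazolone ring, held on Pd4 through C2, with a methoxyphenyl on its ring nitrogen and a trimethoxyphenyl on the neighbouring ring carbon. The second is a para-fluorophenyl, held on B3 through C5. Here is the step: `[Pd+:4](<-[OH:1][B-:3]1(OCCO1)[c:5]1ccc(F)cc1)([c:2]1sc(=O)n(c1-c1cc(c(c(OC)c1)OC)OC)-c1ccc(OC)cc1)<-[P:6](C)(C)C>>[Pd:4]([c:5]1ccc(F)cc1)([c:2]1c(n(c(=O)s1)-c1ccc(cc1)OC)-c1cc(OC)c(c(OC)c1)OC)(<-[P:6](C)(C)C)<-[OH:1][B:3]1OCCO1`.

In kind, the step is a transmetalation from a bound boronate. Pd4 also carries P6 and the hydroxyl oxygen O1, and that oxygen stays on B3 and gives both its electrons to the metal. P6 belongs to trimethylphosphine. B3 sits in a five-membered ring with two oxygens and an ethylene bridge. OrbMol v2 (a neural network potential) produced both energies and geometries. The fluorophenyl is the group that travels. The bond Pd4-C5 is completed, and C5-B3 is lost.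

The drawing leaves some questions open. Where is C5 before the transfer begins? C5 already touches Pd4 at the start, though the drawing shows no bond between the two. The potential was built to copy ωB97M-V/def2-TZVPD. How do the groups sit around the metal at the saddle? Around Pd4, C5 faces P6 and O1 faces C2 at the saddle point. The angle C5-Pd4-O1 goes from 69° through 79° at the transition state to 87°. How far along is the transfer there? At the transition state Pd4-C5 measures 2.14 Å; it is 2.35 Å in the form it leaves and 2.04 Å in the form it reaches. C5-B3 moves from 1.64 Å in the form it leaves to 1.99 Å in the transition state. What happens at boron as the aryl departs? At the transition state B3-O1 is 1.47 Å; it is 1.57 Å in the form it leaves and 1.39 Å in the form it reaches. In the form it leaves the total of the angles between the oxygens at B3 is 324°, at the transition state 341°, in the form it reaches 360°. What does the phosphine do meanwhile? Pd4-P6 is 2.23 Å in the form it leaves, 2.29 Å in the transition state and 2.36 Å in the form it reaches.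

Now the energies. Gas-phase electronic energy is meant, measured from the starting form. The path climbs to a saddle point 10.1 kcal/mol above the start. The path was traced from a single starting conformer. The end lies 3.7 kcal/mol below the start. That leaves a barrier of 13.8 kcal/mol for the way back. Only this step of the coupling was computed, starting from the bound boronate.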